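Student: In this rearrangement the formyl group seems to hop from one nitrogen to the other; how does that run along the path?

Tutor: Start with what the drawing shows. The reactant is `N/[N:5]=[C:3](\O)[NH:6][CH:4]=O`. Its middle atom is C3, which carries a hydroxyl group and is bonded to two nitrogens. N5 is drawn with a double bond to C3 and bears an amino group. N6 is drawn with a single bond to C3, carries a hydrogen, and holds the formyl carbon C4, which has its own hydrogen and a doubly bonded oxygen. The product is `[H]/[N:6]=[C:3](\O)[N:5](N)[CH:4]=O`. There C4 is attached to N5, which still bears the amino group, and N6 keeps only its hydrogen and its link to C3.

Now list the bonds. C4-N5 forms. N6-C4 breaks. In the drawings N6-C3 rises to a double bond, and C3-N5 drops to a single bond. The four atoms C4, N6, C3 and N5 make up the ring of four atoms at the transition state, so the formyl carbon passes from one nitrogen to its neighbour across C3.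

That leaves questions which the drawings leave open. How is the old link to C4 given up relative to the making of the new one? Where on the path does the top lie? How high is it?

Two conventions are needed for what comes next. On energies, barriers are counted from the minimum at the reactant end of the path; unless something else is named they are given in electronic energy, in the gas phase, at B3LYP-D3(BJ)/def2-SVP. On bonding, the bond orders are of Wiberg's kind, in the IAO basis.

Look at the formyl carbon and its distance to each nitrogen near the reactant end of the path: 1% into the stretch of the path in which the bonds change, the electronic energy at B3LYP-D3(BJ)/def2-SVP in the gas phase stands at 19.0 kcal/mol above the minimum at the reactant end of the path; C4-N5 is 2.74 Å long (bond order 0.01), N6-C4 is 1.41 Å long (1.10).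

Next, keep your eye on the same two distances, and on the two bond orders beside them, at a point on the product side of the path: 75% into that stretch the energy stands at 32.0 kcal/mol; C4-N5 is 1.49 Å long (bond order 0.88), N6-C4 is 2.22 Å long (0.12).

You can set the two sets of values side by side yourself. On the question of sequence, along the path N6-C4 and C4-N5 change together. As for the location of the top, the transition state comes at 53% of the stretch of the path in which the bonds change.

What remains is the height. For the path just followed, the calculation finds a barrier in electronic energy above the minimum at the reactant end of the path at B3LYP-D3(BJ)/def2-SVP in the gas phase that comes to 49.6 kcal/mol. On the same geometries, a second treatment of the energy yields a barrier in electronic energy above the minimum at the reactant end of the path at ωB97M-V/def2-TZVP//B3LYP-D3(BJ)/def2-SVP in the gas phase that comes to 46.2 kcal/mol.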